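`C[C@@:5]12CC[C@@H:3]([CH:7]=[N:9]1)[N:4]=[N:8]2>>C[C:5]1=[N:9][CH:7]=[CH:3]CC1.[N:4]#[N:8]`

`COC(OC)[C@@H]1C[C@H:3]2[CH:7]=[N:9][C@:5]1(C)[N:8]=[N:4]2>>COC(OC)[C@@H]1C[CH:3]=[CH:7][N:9]=[C:5]1C.[N:4]#[N:8]`

One class holds both reactions shown: taken from left to right as drawn, either one is a retro-Diels-Alder loss of dinitrogen from the bridged adduct of an azine and an alkene or allene.

What the hydrogen member and the dimethoxymethyl member share is the core of the drawing and the bonds that change in it. On the left-hand side of each stands one bridged bicycle: C3 and C5 are the bridgeheads, and three two-atom bridges join them, one of N4 and N8, one of C7 and N9, and one of two ring carbons. On the right-hand side stand two molecules: a six-membered ring with N9 as its one nitrogen, and dinitrogen made of N4 and N8. In both members C5-N8 breaks and N4-C3 breaks. N8-N4, a double bond on the left-hand side, is a triple bond on the right-hand side. In the ring, C5-N9 rises to a double bond, C3-C7 rises to a double bond, and C7-N9 drops to a single bond. The one change of group is on the two-carbon bridge, at the ring carbon bonded to C5: the hydrogen member has a hydrogen there, the dimethoxymethyl member its dimethoxymethyl group. On each side of each reaction that ring carbon is next to C5, and a methylene carbon separates it from C3.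

A reaction energy is, for both members, the difference between the separate, relaxed molecules of the two sides, left-hand side subtracted from right-hand side; a difference of 1.0 kcal/mol or less is too close to call; above that, the lower reaction energy is the more negative or less positive one; the structures of reactants and products were optimised once, at B3LYP-D3(BJ)/def2-SVP, and their harmonic frequencies come from that level too; the level B3LYP-D3(BJ)/def2-SVP and the gas phase are common to the four reaction energies; in the free energies the temperature is 298.15 K and each molecule is an ideal gas at 1 atm; one molecule ends as two in both reactions: translation and rotation are gained at the cost of vibration, a gain of entropy that the free energy counts and the electronic energy does not.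

In electronic energy the reaction energy of the hydrogen member is -31.6 kcal/mol and that of the dimethoxymethyl member -32.5 kcal/mol: a difference of 0.9 kcal/mol, too close to call.

The hydrogen member's reaction energy in free energy amounts to -46.9 kcal/mol, the dimethoxymethyl member's to -48.2 kcal/mol, so that the dimethoxymethyl member lies 1.3 kcal/mol lower.

The dimethoxymethyl member's reaction energy less the hydrogen member's equals the energy of an exchange on paper, in which the dimethoxymethyl member's reaction runs forwards and the hydrogen member's backwards.

Between electronic energy and free energy the shifts in reaction energy are -15.3 kcal/mol for the hydrogen member, -15.7 kcal/mol for the dimethoxymethyl member; the difference between the two changes by 0.4 kcal/mol, from -0.9 kcal/mol to -1.3 kcal/mol.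

Within the class (416 counted pairs from 385 reactions), one reaction energy shifts by 15.3 kcal/mol and a pair's difference by 0.2 kcal/mol (median sizes); in eight pairs out of ten the difference changes by 0.4 kcal/mol at most; ranking is possible in electronic energy for 191 pairs: in free energy the ranking comes out the same in 174, opposite in none, too close to call in 17; the pairs counted for the class include this pair.

Given a further pair from this class, take the difference in free energy to be its value in electronic energy: within 0.4 kcal/mol of that value eight times out of ten; the lower member stays the lower in 174 of 191 pairs that can be ranked; a difference changes by 0.2 kcal/mol in the median, a reaction energy on its own shifts by 15.3 kcal/mol: at least twice as much; the 0.4 kcal/mol reflects how the differences scatter, not how accurate the harmonic treatment is.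

In this pair the difference changes by 0.4 kcal/mol, within the rule's 0.4 kcal/mol; and a ranking is possible in free energy (the dimethoxymethyl member lower) but not in electronic energy.

How often such an estimate holds was counted on some computed cases of the class; for further cases it may hold less often.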